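`C/[CH:7]=[CH:5]\N.C/[N:3]=[CH:8]/C`

At the saddle point the reacting atoms form a ring of four: N3, C5, C7 and C8, labelled in `C/[CH:7]=[CH:5]\N.C/[N:3]=[CH:8]/C>>C[N:3]1[CH:5](N)[CH:7](C)[CH:8]1C`. Reading the left side of that scheme, C5 carries the amino group and is double-bonded to C7, which carries a methyl group. N3 carries a methyl group and is double-bonded to C8, which carries another. The product on the right is a four-membered ring with the amino group still on C5. Two bonds form: C8-C7 and N3-C5. C5-C7 drops to a single bond, and so does C8-N3.

A barrier in a paper always belongs to some level, and anyone planning around one wants to see how far the figure depends on that choice. The saddle point and the minima on both sides were optimised at B3LYP-D3(BJ)/def2-SVP in the gas phase. Every other level here is a single point on those structures. How high is the barrier on them? What does it come to with the dispersion term switched off? And what with another functional and another basis set?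

Unless something else is named, an energy here is an electronic energy at B3LYP-D3(BJ)/def2-SVP in the gas phase, and a barrier is counted from the separated molecules. The calculation gives this step a barrier in electronic energy above the separated molecules at B3LYP-D3(BJ)/def2-SVP in the gas phase that comes to 50.1 kcal/mol. With the dispersion term switched off, a single point on the same structures returns a barrier in electronic energy above the separated molecules at B3LYP/def2-SVP//B3LYP-D3(BJ)/def2-SVP in the gas phase that comes to 57.9 kcal/mol. Another functional with another basis set, again as a single point, gives a barrier in electronic energy above the separated molecules at ωB97M-V/def2-TZVP//B3LYP-D3(BJ)/def2-SVP in the gas phase that comes to 52.5 kcal/mol.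

Those are the barriers; now come the shifts, counted against the level of the geometry. Starting with the dispersion term, at B3LYP-D3(BJ)/def2-SVP, in electronic energy, the D3(BJ) dispersion term lowers the barrier, counted from the separated molecules, by 7.8 kcal/mol. Turning to the other functional and basis set, in electronic energy in the gas phase, the change from B3LYP-D3(BJ)/def2-SVP to ωB97M-V/def2-TZVP//B3LYP-D3(BJ)/def2-SVP raises the barrier, counted from the separated molecules, by 2.4 kcal/mol.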